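We start with the ring of five reacting atoms at the saddle point of this step, and we put the whole step on the board: `[CH:8]#[N+:7][NH-:1].Clc1ccc(C[C:2]#[CH:3])cc1>>Clc1ccc(C[c:2]2[nH:1][n:7][cH:8][cH:3]2)cc1`. Let us walk round that ring: N1, N7, C8, C3, C2. On the left of the arrow these atoms belong to two separate molecules. In the small one, C8 is triply bonded to N7, N7 carries the formal positive charge, and N1 carries the formal negative charge and a hydrogen. The other molecule brings C2 and C3, the two ends of a triple bond. C3 is the terminal carbon with its hydrogen, and C2 carries the methylene group that leads to the chlorine-bearing benzene ring. On the right of the arrow, the same atoms make up one closed ring, with the methylene group still on C2. So two new bonds have to appear: C8-C3 forms, and N1-C2 forms.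

The step drawn here, read from left to right, is a 1,3-dipolar cycloaddition of a nitrile imine to an alkyne.

The saddle point and the minima on both sides are optimised at B3LYP-D3(BJ)/def2-SVP in the gas phase, and every other level we use today is a single point on those geometries. That leaves us two questions for the board. How high does the saddle point stand over the separated molecules at each level? And what does the reaction energy come to at each level? We fix one convention before we write any energy: energies are given in electronic energy at B3LYP-D3(BJ)/def2-SVP in the gas phase, unless something else is named, and a barrier is counted from the separated molecules.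

The geometry's own level takes the top line of our list, with a barrier in electronic energy above the separated molecules at B3LYP-D3(BJ)/def2-SVP in the gas phase that comes to 4.3 kcal/mol. Beneath it we write a barrier in electronic energy above the separated molecules at B3LYP-D3(BJ)/6-31G(d)//B3LYP-D3(BJ)/def2-SVP in the gas phase that comes to 3.0 kcal/mol. The next line carries a barrier in electronic energy above the separated molecules at PBE0-D3(BJ)/def2-TZVP//B3LYP-D3(BJ)/def2-SVP in the gas phase that comes to 5.8 kcal/mol. Under that we put a barrier in electronic energy above the separated molecules at M06-2X/6-311+G(d,p)//B3LYP-D3(BJ)/def2-SVP in the gas phase that comes to 7.1 kcal/mol. Then comes a barrier in electronic energy above the separated molecules at ωB97X-D/6-311+G(d,p)//B3LYP-D3(BJ)/def2-SVP in the gas phase that comes to 7.8 kcal/mol. The list closes with a barrier in electronic energy above the separated molecules at ωB97M-V/def2-TZVP//B3LYP-D3(BJ)/def2-SVP in the gas phase that comes to 7.7 kcal/mol.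

Now the reaction energies, line by line in the same order. The geometry's own level has a -111.2 kcal/mol reaction energy in electronic energy between the separate, relaxed molecules of the two sides at B3LYP-D3(BJ)/def2-SVP in the gas phase. Beneath it stands a -112.1 kcal/mol reaction energy in electronic energy between the separate, relaxed molecules of the two sides at B3LYP-D3(BJ)/6-31G(d)//B3LYP-D3(BJ)/def2-SVP in the gas phase. The next line carries a -115.4 kcal/mol reaction energy in electronic energy between the separate, relaxed molecules of the two sides at PBE0-D3(BJ)/def2-TZVP//B3LYP-D3(BJ)/def2-SVP in the gas phase. Under that we put a -111.1 kcal/mol reaction energy in electronic energy between the separate, relaxed molecules of the two sides at M06-2X/6-311+G(d,p)//B3LYP-D3(BJ)/def2-SVP in the gas phase. Then comes a -113.4 kcal/mol reaction energy in electronic energy between the separate, relaxed molecules of the two sides at ωB97X-D/6-311+G(d,p)//B3LYP-D3(BJ)/def2-SVP in the gas phase. The list closes with a -112.1 kcal/mol reaction energy in electronic energy between the separate, relaxed molecules of the two sides at ωB97M-V/def2-TZVP//B3LYP-D3(BJ)/def2-SVP in the gas phase.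

We return to the barriers and set each of the other levels against the geometry's own, keeping the order of our list. On the second line, going from B3LYP-D3(BJ)/def2-SVP to B3LYP-D3(BJ)/6-31G(d)//B3LYP-D3(BJ)/def2-SVP, in electronic energy in the gas phase, lowers the barrier, counted from the separated molecules, by 1.3 kcal/mol. On the third line, going from B3LYP-D3(BJ)/def2-SVP to PBE0-D3(BJ)/def2-TZVP//B3LYP-D3(BJ)/def2-SVP, in electronic energy in the gas phase, raises the barrier, counted from the separated molecules, by 1.5 kcal/mol. On the fourth, going from B3LYP-D3(BJ)/def2-SVP to M06-2X/6-311+G(d,p)//B3LYP-D3(BJ)/def2-SVP, in electronic energy in the gas phase, raises the barrier, counted from the separated molecules, by 2.8 kcal/mol. On the fifth, going from B3LYP-D3(BJ)/def2-SVP to ωB97X-D/6-311+G(d,p)//B3LYP-D3(BJ)/def2-SVP, in electronic energy in the gas phase, raises the barrier, counted from the separated molecules, by 3.5 kcal/mol. And on the closing line, going from B3LYP-D3(BJ)/def2-SVP to ωB97M-V/def2-TZVP//B3LYP-D3(BJ)/def2-SVP, in electronic energy in the gas phase, raises the barrier, counted from the separated molecules, by 3.4 kcal/mol.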